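Let us start from the drawing, before any energy enters the room: `CCC[C:3]#[N+:6][S-:7].FC(F)[C:4]#[CH:2]>>CCC[c:3]1[n:6][s:7][c:4](C(F)F)[cH:2]1`. What sits on the reacting atoms? On the left, C3 carries a propyl chain and is triple-bonded to N6. N6 bears the positive formal charge and is bonded to S7, the end atom, which bears the negative one. In the alkyne, C4 carries the difluoromethyl group, and C2 at the other end carries a hydrogen.

Now read across the arrow. Which bonds are new? You find two: C3-C2 forms and S7-C4 forms. Follow the atoms round on the right and you have C3, N6, S7, C4 and C2 in a five-membered ring, with the propyl chain on C3 and the difluoromethyl group on C4, next to the sulfur. As drawn, from left to right, this step is a 1,3-dipolar cycloaddition of a nitrile sulfide to an alkyne.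

The saddle point and the minima on both sides were optimised at B3LYP-D3(BJ)/def2-SVP, and each other level you meet today is a single point on those geometries. That leaves you with open questions. How high is the barrier at each level? What is the reaction energy at each? And how far does each barrier lie from the one at the geometry's own level?

For what comes now, the level is B3LYP-D3(BJ)/def2-SVP in the gas phase and the energies are given in electronic energy, unless something else is named; a barrier is counted from the separated molecules. Begin at home: the calculation gives a barrier of 4.0 kcal/mol in electronic energy above the separated molecules at B3LYP-D3(BJ)/def2-SVP in the gas phase. Now change the level and keep the structures. What do you get? The saddle point comes out with a barrier of 5.7 kcal/mol in electronic energy above the separated molecules at PBE0-D3(BJ)/def2-TZVP//B3LYP-D3(BJ)/def2-SVP in the gas phase. And with the remaining level? There you read a barrier of 10.0 kcal/mol in electronic energy above the separated molecules at ωB97X-D/6-311+G(d,p)//B3LYP-D3(BJ)/def2-SVP in the gas phase.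

Now the reaction energies, in the same order. For the step from the two reactants to the ring, you start with a reaction energy in electronic energy between the separate, relaxed molecules of the two sides at B3LYP-D3(BJ)/def2-SVP in the gas phase that comes to -83.5 kcal/mol. Next stands a reaction energy in electronic energy between the separate, relaxed molecules of the two sides at PBE0-D3(BJ)/def2-TZVP//B3LYP-D3(BJ)/def2-SVP in the gas phase that comes to -92.3 kcal/mol. The remaining level gives a reaction energy in electronic energy between the separate, relaxed molecules of the two sides at ωB97X-D/6-311+G(d,p)//B3LYP-D3(BJ)/def2-SVP in the gas phase that comes to -84.1 kcal/mol.

Back to the saddle point, then. How far apart are the barriers? Take the levels in the same order once more. Going from B3LYP-D3(BJ)/def2-SVP to PBE0-D3(BJ)/def2-TZVP//B3LYP-D3(BJ)/def2-SVP, in electronic energy in the gas phase, raises the barrier, counted from the separated molecules, by 1.7 kcal/mol. And for the remaining level, going from B3LYP-D3(BJ)/def2-SVP to ωB97X-D/6-311+G(d,p)//B3LYP-D3(BJ)/def2-SVP, in electronic energy in the gas phase, raises the barrier, counted from the separated molecules, by 6.0 kcal/mol.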